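Look at the structures, and begin with the groups on the reacting atoms: `C[C:3](=O)[O:8]/[C:4](C)=[N:1]/c1cccnc1>>C[C:3](=O)[N:1](c1cccnc1)[C:4](C)=[O:8]`. The step drawn here, read from left to right, is a Mumm rearrangement. What do you see on the left? One open chain with a ring at its end, and four labelled atoms in a row: C3, O8, C4, N1. What sits on C3? A methyl group and a carbonyl oxygen, with O8 as its third neighbour, so C3 and those two groups make up an acetyl group, held to the rest through O8. What sits on C4? A methyl group, O8 by a single bond, and N1 by a double bond. And on N1? C4 and a pyridine ring, a six-membered ring joined to N1 through the carbon one atom removed from the ring nitrogen. That ring nitrogen is unlabelled, and its bonds stay as drawn on both sides. Every atom here is drawn neutral, and the two sides hold one set of atoms, so this is one molecule reorganising itself, with a single reactant and a single product.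

Which bonds change? N1-C3 forms and O8-C3 breaks, so C3 passes from oxygen to nitrogen with its methyl group and carbonyl oxygen still on it. C4-O8 rises to a double bond. C4-N1 drops to a single bond. What is new on the right? N1 now bears three carbons: C3, C4 and the ring carbon. O8 is bonded to C4 alone, as a carbonyl oxygen beside the methyl group of C4. N1 thus carries two acetyl groups and the pyridine ring.

Counted from the reactant at its lowest located minimum: electronic energies, gas phase, geometries from B3LYP-D3(BJ)/def2-SVP throughout. The barrier of this step: 18.6 kcal/mol at B3LYP/def2-SVP; 17.6 kcal/mol at B3LYP-D3(BJ)/def2-SVP; the move, -1.0 kcal/mol. Eight of ten of the 52 steps of its class computed alike show a move between -1.8 kcal/mol and +0.3 kcal/mol, with a median of -0.9 kcal/mol: this step lies inside that span. In eight of ten or more of these steps the class's median, added to the barrier at B3LYP/def2-SVP, gave the barrier at B3LYP-D3(BJ)/def2-SVP to within 1.2 kcal/mol: on a next step of the class computed alike allow for that much. This step's own sum, 17.7 kcal/mol, misses its barrier at B3LYP-D3(BJ)/def2-SVP by 0.1 kcal/mol: within the allowance; taken as it is, the barrier at B3LYP/def2-SVP misses that at B3LYP-D3(BJ)/def2-SVP by 1.0 kcal/mol; this step is one of the 52 steps counted.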